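The forecaster could see the structures, the bonds that change, the level, the medium and what was asked. It could see no number of the calculation. So I start where it started, with the drawing.

The step as drawn is `FC(F)[C:4]#[N+:7][S-:8].CC[C:3](C=O)=[CH2:2]>>CC[C@@:3]1(C=O)[S:8][N:7]=[C:4](C(F)F)[CH2:2]1`.

The step drawn here, read from left to right, is a 1,3-dipolar cycloaddition of a nitrile sulfide to an alkene.

Partner A is `FC(F)[C:4]#[N+:7][S-:8]`, which bears C4, N7 and S8, and partner B is `[CH2:2]=[C:3](C=O)CC`, which bears C2 and C3.

I read the atoms off one by one. C4 carries the difluoromethyl group. N7 stands between C4 and S8. C3 carries an ethyl group and a formyl group. C2 is the methylene end, joined to C3 by a double bond. Two bonds must form: C4-C2 and S8-C3. In the product, C4-N7 is drawn double and C2-C3 is drawn single. The product holds a five-membered ring.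

Now I retrace the forecast. The forecaster reasoned that C4 would attack C2. It thought C2 would be open and would bear the larger coefficient for bond formation. The forecaster argued that sulfur would be large and soft, with diffuse orbitals. It expected the approach to C3 to be difficult because that carbon would become quaternary. It expected S8-C3 to stay much longer than C4-C2 at the transition state, and it guessed one length for each. The forecaster assumed that the difluoromethyl group would lower the orbital energies of the dipole. It expected a somewhat mismatched interaction with partner B, and that mismatch should raise the barrier. The polarizable sulfur and a strongly exothermic ring closure should pull the barrier back down. It guessed a single value for the electronic barrier. The forecaster concluded that the transition state would be early, because the step should be highly exothermic and the ring should close through soft sulfur.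

Now the calculation, one item at a time. I begin at the saddle point. The optimised structure has a single imaginary frequency of 259i cm-1. Both forming bonds take part in that motion. C4-C2 makes up 83% of the stretching of the two forming bonds in the imaginary mode.

The first distance I want is the carbon-carbon one. The structure has C4-C2 measuring 2.26 Å at the transition state. The forecast of 2.25 Å for C4-C2 was 0.01 Å too short, which counts as a hit.

The sulfur side comes next. Here the calculation has S8-C3 measuring 3.02 Å. The forecast of 2.60 Å for S8-C3 was 0.42 Å too short.

For scale I take the finished ring, with C4-C2 measuring 1.51 Å at the product end of the path and S8-C3 measuring 1.89 Å.

How far have the bonds come? I need a definition for that. Bond orders are Wiberg bond orders in the IAO basis and charges are IAO charges, at B3LYP-D3(BJ)/def2-SVP. The two forming bonds carry a bond order of 0.25 for C4-C2 at the transition state and a bond order of 0.13 for S8-C3. The two bonds already present stand at a bond order of 2.20 for C4-N7 and a bond order of 1.62 for C2-C3. As a share of the whole way, the two forming bonds have made 20% of their change in bond order on average. The blind forecast that the transition state would be early holds: this is an early transition state. Along the path the bonds change in one stage.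

Now charge. Partner A has given up 0.04 e of charge at the transition state, and partner B has taken up 0.04 e of charge at the transition state. I check one atom, the sulfur end. The path shows a charge of -0.05 e on S8 at the reactant end of the path, then a charge of 0.06 e on S8 at the transition state.

I go back to the separated partners and their orbitals. The gap from the HOMO of partner A to the LUMO of partner B at B3LYP-D3(BJ)/def2-SVP, 4.8 eV, is smaller than the gap from the HOMO of partner B to the LUMO of partner A at B3LYP-D3(BJ)/def2-SVP, 5.6 eV.

Energies remain, and I need their footing. Barriers are counted from the separated molecules; unless something else is named they are given in electronic energy, in the gas phase, at ωB97M-V/def2-TZVP//B3LYP-D3(BJ)/def2-SVP.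

I take the cost of reshaping the partners. The bill opens with 8.2 kcal/mol of electronic energy to distort partner A into its transition-state shape at B3LYP-D3(BJ)/def2-SVP in the gas phase. Then comes 6.0 kcal/mol of electronic energy to distort partner B into its transition-state shape at B3LYP-D3(BJ)/def2-SVP in the gas phase. Against that bill stands an electronic interaction energy of -14.5 kcal/mol between the two distorted partners at the transition state at B3LYP-D3(BJ)/def2-SVP in the gas phase.

Across the whole step I get a -57.7 kcal/mol reaction energy in electronic energy between the separate, relaxed molecules of the two sides at ωB97M-V/def2-TZVP//B3LYP-D3(BJ)/def2-SVP in the gas phase.

One number is left, and I have been heading for it. The climb comes out as a barrier in electronic energy above the separated molecules at ωB97M-V/def2-TZVP//B3LYP-D3(BJ)/def2-SVP in the gas phase that comes to 5.2 kcal/mol. The blind forecast of 13.0 kcal/mol for the barrier in electronic energy above the separated molecules at ωB97M-V/def2-TZVP//B3LYP-D3(BJ)/def2-SVP in the gas phase was 7.8 kcal/mol too high.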